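`C[CH:8]1[CH2:3][C:5]1(C)[CH:6]=O`

Student: What does one extra methyl group on C3 do to the barrier of this formyl shift, and what does it do to the saddle point?

Tutor: Look at the drawings before any number. The hydrogen member is `C[CH:8]1[CH2:3][C:5]1(C)[CH:6]=O`, and its product is `C/[CH:8]=[C:5](/C)[CH2:3][CH:6]=O`. The methyl member is `C[CH:3]1[CH:8](C)[C:5]1(C)[CH:6]=O`, and its product is `C[CH:3]([CH:6]=O)/[C:5](C)=[CH:8]\C`. In both reactants C3, C5 and C8 make up a three-membered ring. C5 bears a methyl group and the formyl carbon C6, and C8 bears a methyl group. Between reactant and product the ring bond C3-C8 breaks, C5-C6 breaks, and C3-C6 forms. In the product C5 and C8 are joined by a double bond. The four reacting atoms C3, C5, C6 and C8 form a four-membered ring at the saddle point. The one change sits on C3, an atom that is part of one breaking bond and of the forming bond. In one reactant C3 is a methylene, in the other it bears a methyl group.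

What would one say from the drawings alone? The forecaster reasoned that an alkyl group on C3 should stabilise a centre that is giving up a bond partner at the saddle point. It reasoned that the reactant with three substituted ring carbons side by side would sit raised in energy. The forecaster thought that the approach of C6 to a tertiary C3 would carry a cost. The forecaster judged that the two helpful effects would outweigh that cost.

Now an energy is needed, and its convention comes with it: the level is B3LYP-D3/TZVP in the gas phase and the energies are given in electronic energy, unless something else is named; a barrier is counted from the reactant as the data set optimised it on its own. The energies are the RGD1 data set's own, at B3LYP-D3/TZVP; the set assigned each saddle point to its reaction with a trained classifier and reports no path followed from any of them at a DFT level; bond orders and charges are ours, at B3LYP-D3(BJ)/def2-SVP on the data set's geometries. On the two barriers: the blind forecast that the methyl member would have the lower barrier holds: the barrier in electronic energy at B3LYP-D3/TZVP in the gas phase (above the reactant as the data set optimised it on its own) for the hydrogen member, 72.5 kcal/mol, is higher than that for the methyl member, 69.0 kcal/mol. For the size of the effect the calculation gives one difference: the barrier in electronic energy at B3LYP-D3/TZVP in the gas phase (above the reactant as the data set optimised it on its own) of the methyl member lies 3.5 kcal/mol below that of the hydrogen member. On that gap: the blind forecast of 2.0 kcal/mol for the gap by which the methyl member would lie below the other, both barriers taken in electronic energy at B3LYP-D3/TZVP in the gas phase (above the reactant as the data set optimised it on its own), came out 1.5 kcal/mol too small, which counts as a hit.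

Next, set the two saddle points side by side, one bond at a time. For the ring bond at C3, the calculation finds that C8-C3 at the transition state of the hydrogen member, 2.12 Å, and C3-C8 at the transition state of the methyl member, 2.14 Å, are about the same. For the new bond to the formyl carbon, C3-C6 at the transition state of the hydrogen member, 1.56 Å, and that bond at the transition state of the methyl member, 1.57 Å, are about the same. For the bond that the formyl carbon gives up, C5-C6 at the transition state of the hydrogen member, 1.62 Å, and that bond at the transition state of the methyl member, 1.59 Å, are about the same.

How far has each bond changed? A word on the yardstick: the bond orders are of Wiberg's kind, in the IAO basis, at B3LYP-D3(BJ)/def2-SVP on the data set's geometries. Within one saddle point, at the transition state of the hydrogen member, C3-C6 is further along than C8-C3, and at the transition state of the hydrogen member, C5-C6 is less advanced than C8-C3. Within the other, at the transition state of the methyl member, C3-C8 is less advanced than C3-C6, and C3-C8 is further along than C5-C6 at the transition state of the methyl member. Averaged over the three bonds, the mean share of their change in bond order that the three forming and breaking bonds have made at the transition state of the hydrogen member, 56%, and that at the transition state of the methyl member, 55%, are about the same. On how evenly the bonds change, the synchronicity at the transition state of the hydrogen member, 0.73, and that at the transition state of the methyl member, 0.70, are about the same. On position, the transition state is central in both members. As for the two product sides, the calculation finds that the reaction energy in electronic energy at B3LYP-D3/TZVP in the gas phase (between the molecules of the two sides, each as the data set optimised it on its own) for the hydrogen member, -5.5 kcal/mol, and that for the methyl member, -5.1 kcal/mol, are about the same.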